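`[H]/[N:6]=[C:1](\C)N.C[CH2:7][CH:9]=O`

Notes to self, reading the drawing. C1 carries a methyl group and an amino group besides its double bond to N6, and N6 carries one hydrogen; on the other molecule C9 is the aldehyde carbon, bearing its oxygen and one hydrogen, and next to it sits C7, a methylene capped by a methyl group: `[H]/[N:6]=[C:1](\C)N.C[CH2:7][CH:9]=O>>C[C@:1](N)([NH:6][CH:9]=O)[CH2:7]C`. A carbon-carbon bond forms, a carbon-nitrogen bond forms, a carbon-carbon bond breaks and a carbon-nitrogen double bond becomes a single bond: this pattern the step shares with the other members of its class, steps that start from two molecules, all from a public data set, all recomputed alike. Membership goes by the changing bonds and by which of them share an atom, not by what else the molecules bear; the largest member has 10 non-hydrogen atoms.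

The two molecules are acetamidine, `[H]/[N:6]=[C:1](\C)N`, and propanal, `C[CH2:7][CH:9]=O`. The bond to be cut is the one between the aldehyde carbon and its neighbouring methylene: C7-C9 breaks. Each of those two carbons then finds a partner on the amidine, with the methylene going to the carbon and the aldehyde carbon going to the nitrogen: C7-C1 forms and C9-N6 forms. C1-N6 drops to a single bond. At the saddle point the reacting atoms form a ring of four atoms, with C1, N6, C9 and C7 in that sequence around it. In the product, `C[CH2:7][C@@:1](C)(N)[NH:6][CH:9]=O`, C1 is a stereocentre bearing methyl, ethyl, amino and N6, and N6 is now the nitrogen of a formamide group, with C9 as its formyl carbon.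

Barriers from the separated molecules, in electronic energy, in the gas phase, on geometries optimised at B3LYP-D3(BJ)/def2-SVP. +6.2 kcal/mol: by so much this step's barrier moves from B3LYP-D3(BJ)/def2-SVP, 53.7 kcal/mol, to ωB97M-V/def2-TZVP, 59.9 kcal/mol. Over 44 steps of the class, computed alike, that change has a median of +5.5 kcal/mol; its middle eight tenths run from +3.4 kcal/mol to +7.5 kcal/mol: this step lies inside that span. The rule to carry over to a next step of this class computed alike: barrier at B3LYP-D3(BJ)/def2-SVP plus the class's median gives the barrier at ωB97M-V/def2-TZVP, within 2.1 kcal/mol for eight of ten or more of the steps counted. With nothing added this step's barriers at B3LYP-D3(BJ)/def2-SVP and at ωB97M-V/def2-TZVP lie 6.2 kcal/mol apart; the sum with the median, 59.2 kcal/mol, is 0.7 kcal/mol off, within the allowance. This step belongs to the 44 steps counted.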